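A: The ring of atoms in which the bonds change has six members at the saddle point of `CS[C:8](=[S:5])[O:3][CH2:2][C@H:7](F)C=O>>CS[C:8]([SH:5])=[O:3].O=C[C:7](F)=[CH2:2]`: H7, S5, C8, O3, C2 and C7.

B: Read the changes off the drawing for me.

A: H7 moves from carbon to sulfur: H7-S5 forms and H7-C7 breaks. C2-O3 breaks as well. C7-C2 rises to a double bond, O3-C8 rises to a double bond, and C8-S5 drops to a single bond.

A: The step drawn here, read from left to right, is a Chugaev elimination.

B: Where do the structures come from?

A: The saddle point and the minima on both sides were optimised at B3LYP-D3(BJ)/def2-SVP. Every other level is a single point on those geometries.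

B: Then two things are open. How high is the barrier at the geometry's own level, and what number does each other level give for this same saddle point?

A: The level is B3LYP-D3(BJ)/def2-SVP in the gas phase, the energies are given in electronic energy and a barrier is counted from the reactant at its lowest located minimum, unless something else is named. The calculation gives a barrier of 37.9 kcal/mol at B3LYP-D3(BJ)/def2-SVP in the gas phase, in electronic energy, above the reactant at its lowest located minimum.

B: Take the dispersion term away.

A: Then the step comes with a barrier of 38.5 kcal/mol at B3LYP/def2-SVP//B3LYP-D3(BJ)/def2-SVP in the gas phase, in electronic energy, above the reactant at its lowest located minimum.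

B: And a change of basis set alone?

A: Here the step has a barrier of 36.6 kcal/mol at B3LYP-D3(BJ)/def2-TZVP//B3LYP-D3(BJ)/def2-SVP in the gas phase, in electronic energy, above the reactant at its lowest located minimum.

B: Now another functional on the same structures.

A: That one comes with two basis sets. The step has a barrier of 48.4 kcal/mol at M06-2X/6-31G(d)//B3LYP-D3(BJ)/def2-SVP in the gas phase, in electronic energy, above the reactant at its lowest located minimum. With the other basis set it has a barrier of 46.2 kcal/mol at M06-2X/def2-TZVP//B3LYP-D3(BJ)/def2-SVP in the gas phase, in electronic energy, above the reactant at its lowest located minimum.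

B: Is there a third functional?

A: Yes, and it brings a barrier of 42.6 kcal/mol at ωB97X-D/def2-TZVP//B3LYP-D3(BJ)/def2-SVP in the gas phase, in electronic energy, above the reactant at its lowest located minimum.

B: What energy lies between the two sides as separate molecules?

A: The geometry's own level has a 9.1 kcal/mol reaction energy at B3LYP-D3(BJ)/def2-SVP in the gas phase, in electronic energy, between the separate, relaxed molecules of the two sides. Next comes a 3.8 kcal/mol reaction energy at B3LYP/def2-SVP//B3LYP-D3(BJ)/def2-SVP in the gas phase, in electronic energy, between the separate, relaxed molecules of the two sides. The change of basis set brings a 5.2 kcal/mol reaction energy at B3LYP-D3(BJ)/def2-TZVP//B3LYP-D3(BJ)/def2-SVP in the gas phase, in electronic energy, between the separate, relaxed molecules of the two sides. The second functional has a 15.7 kcal/mol reaction energy at M06-2X/6-31G(d)//B3LYP-D3(BJ)/def2-SVP in the gas phase, in electronic energy, between the separate, relaxed molecules of the two sides. With its other basis set there is a 10.7 kcal/mol reaction energy at M06-2X/def2-TZVP//B3LYP-D3(BJ)/def2-SVP in the gas phase, in electronic energy, between the separate, relaxed molecules of the two sides. The series closes with a 6.8 kcal/mol reaction energy at ωB97X-D/def2-TZVP//B3LYP-D3(BJ)/def2-SVP in the gas phase, in electronic energy, between the separate, relaxed molecules of the two sides.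

B: Now set each barrier against the geometry's own level, in the same order. What does the dispersion term do?

A: At B3LYP-D3(BJ)/def2-SVP, in electronic energy, the D3(BJ) dispersion term moves the barrier, counted from the reactant at its lowest located minimum, by 0.6 kcal/mol: the two values count as about the same.

B: And the basis set?

A: Going from B3LYP-D3(BJ)/def2-SVP to B3LYP-D3(BJ)/def2-TZVP//B3LYP-D3(BJ)/def2-SVP, in electronic energy in the gas phase, lowers the barrier, counted from the reactant at its lowest located minimum, by 1.3 kcal/mol.

B: What about the other two functionals?

A: Going from B3LYP-D3(BJ)/def2-SVP to M06-2X/6-31G(d)//B3LYP-D3(BJ)/def2-SVP, in electronic energy in the gas phase, raises the barrier, counted from the reactant at its lowest located minimum, by 10.5 kcal/mol. Going from B3LYP-D3(BJ)/def2-SVP to M06-2X/def2-TZVP//B3LYP-D3(BJ)/def2-SVP, in electronic energy in the gas phase, raises the barrier, counted from the reactant at its lowest located minimum, by 8.3 kcal/mol. Going from B3LYP-D3(BJ)/def2-SVP to ωB97X-D/def2-TZVP//B3LYP-D3(BJ)/def2-SVP, in electronic energy in the gas phase, raises the barrier, counted from the reactant at its lowest located minimum, by 4.7 kcal/mol.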